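`COC(=O)[C:1]#[N+:2][O-:9].FC(F)(F)Oc1ccc([C:3]#[N:4])cc1`

A methyl ester group sits on C1 and a phenyl ring with a para trifluoromethoxy group sits on C3 in the reaction `COC(=O)[C:1]#[N+:2][O-:9].FC(F)(F)Oc1ccc([C:3]#[N:4])cc1>>COC(=O)[c:1]1[n:2][o:9][c:3](-c2ccc(OC(F)(F)F)cc2)[n:4]1`. The step drawn here, read from left to right, is a 1,3-dipolar cycloaddition of a nitrile oxide to a cyano group. The nitrile oxide `COC(=O)[C:1]#[N+:2][O-:9]` contains a chain of three atoms: C1 is triple-bonded to N2, N2 carries the formal positive charge and a single bond to O9, and O9 carries the formal negative charge. Outside this chain, C1 has one neighbour, the carbonyl carbon of the ester group. The nitrile `[N:4]#[C:3]c1ccc(OC(F)(F)F)cc1` has C3 triple-bonded to N4; C3 is attached to a carbon of the benzene ring, and N4 is terminal. The oxygen of the trifluoromethoxy group stands at the opposite position of that benzene ring. Two bonds form: C1-N4 joins the carbon end of the nitrile oxide to the nitrile nitrogen, and O9-C3 joins the oxygen end to the nitrile carbon. At the saddle point the reacting atoms C1, N2, O9, C3 and N4 form a ring of five atoms. The triple bond C1-N2 drops to a double bond, and the triple bond N4-C3 does likewise. The product `COC(=O)[c:1]1[n:2][o:9][c:3](-c2ccc(OC(F)(F)F)cc2)[n:4]1` is a neutral oxadiazole whose new ring places O9 between N2 and C3, and N4 between C1 and C3; C1 now bears the ester group, and C3 bears the substituted phenyl ring. Both barriers are electronic energies in the gas phase, counted from the separated molecules, on geometries from B3LYP-D3(BJ)/def2-SVP. Between B3LYP-D3(BJ)/def2-SVP and ωB97M-V/def2-TZVP this step's barrier moves by +3.9 kcal/mol: from 10.0 kcal/mol to 13.9 kcal/mol. Computed alike, 67 steps of its class show a median move of +3.8 kcal/mol; eight of ten of those steps lie between +3.1 kcal/mol and +4.5 kcal/mol: this step lies inside that span. On a next step computed alike the B3LYP-D3(BJ)/def2-SVP barrier and the class's median together estimate the barrier that ωB97M-V/def2-TZVP would give, allowance 0.7 kcal/mol: eight of ten or more of the counted steps lay inside. Taken as it is, this step's barrier at B3LYP-D3(BJ)/def2-SVP misses the one at ωB97M-V/def2-TZVP by 3.9 kcal/mol; with the median added it reads 13.8 kcal/mol and misses by 0.1 kcal/mol: within the allowance. This step belongs to the 67 steps counted.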